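Student: Which bonds change when these two molecules react, and how high is the barrier?

Tutor: Begin with the groups at the reacting atoms in `[CH2:8]=[O+:6][O-:4].N#CCCCCC[OH:1]>>N#CCCCCC[O:1][CH2:8][O:6][OH:4]`. On the left, C8 is a methylene end, doubly bonded to O6, which bears a positive formal charge, and O6 is bonded to O4, which bears a negative formal charge. In the other molecule, O1 carries H1 on one side and a chain of five methylene groups on the other, and a cyano group closes that chain. On the right, O1 sits on C8 and the former H1 sits on O4. The step drawn here, read from left to right, is an addition of the O-H bond of a single water or alcohol molecule across a carbonyl oxide, computed in the gas phase. Partner A is `[CH2:8]=[O+:6][O-:4]`, which bears O4, O6 and C8, and partner B is `N#CCCCCC[OH:1]`, which bears O1 and H1. Reading across the arrow, C8-O1 forms, O4-H1 forms and O1-H1 breaks, and C8-O6 drops to a single bond.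

How long are these bonds at the saddle point, and how far has each one come there? Which partner gives up electrons, and what does it cost to bend each partner into shape? How high is the climb, and where does the step end?

The calculation locates a saddle point with a single imaginary frequency of 288i cm-1, and its geometry has C8-O1 at 2.05 Å and O4-H1 at 1.56 Å and O1-H1 at 1.04 Å at the transition state. To judge progress we need a yardstick: by bond order is meant the Wiberg bond order in the IAO basis, by charge the IAO charge, at B3LYP-D3(BJ)/def2-SVP. Take the new carbon-oxygen bond: C8-O1 has covered 29% of the way to its product bond order at the transition state. On the side of the hydrogen, O4-H1 has covered 15% of the way to its product bond order, and O1-H1 has covered 15% of the way to its product bond order. Along the path O4-H1 and O1-H1 change together. On average the three forming and breaking bonds stand at 20% of their change in bond order at the transition state, and this is an early transition state. Along the path the bonds change in one stage.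

Now the electrons. Partner B has given up 0.09 e of charge at the transition state, and partner A has taken up 0.09 e of charge at the transition state. At the oxygen of partner B, the comparison sets O1 with a charge of -0.56 e at the reactant end of the path beside O1 with a charge of -0.47 e at the transition state. At the terminal oxygen of partner A, it sets O4 with a charge of -0.42 e at the reactant end of the path beside O4 with a charge of -0.48 e at the transition state. On the orbital side, the gap from the HOMO of partner A to the LUMO of partner B at B3LYP-D3(BJ)/def2-SVP, 7.3 eV, is larger than the gap from the HOMO of partner B to the LUMO of partner A at B3LYP-D3(BJ)/def2-SVP, 5.0 eV.

Unless something else is named, an energy here is a free energy (low modes after Grimme, 1 M) at ωB97M-V/def2-TZVP on geometries from B3LYP-D3(BJ)/def2-SVP in the gas phase and a barrier is counted from the complex of the two partners. Bending the partners comes at a price in electronic energy: the electronic distortion energy of partner B at B3LYP-D3(BJ)/def2-SVP in the gas phase, 3.4 kcal/mol, is smaller than that of partner A, 11.3 kcal/mol. Against this price stands an electronic interaction energy of -25.6 kcal/mol between the two distorted partners at the transition state at B3LYP-D3(BJ)/def2-SVP in the gas phase. The climb itself comes out as a 4.0 kcal/mol barrier at ωB97M-V/def2-TZVP//B3LYP-D3(BJ)/def2-SVP in the gas phase, in free energy (low modes after Grimme, 1 M), above the complex of the two partners. The calculation closes the path with a reaction energy of -41.6 kcal/mol at ωB97M-V/def2-TZVP//B3LYP-D3(BJ)/def2-SVP in the gas phase, in free energy (low modes after Grimme, 1 M), between the minima at the two ends of the path.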